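Student: How high is the barrier for this step, and how close can somebody come who has only the structures?

Tutor: Let us begin with what the forecaster could see. It saw the structures and the bonds that change, and it saw no number of the calculation. The step as drawn is `N1(Cc2ccn[c:5]([Cl:6])c2)/C(NCC1)=C/[N+]([O-])=O.[O-:2][c:3]1ccccc1>>[c:3]1([O:2][c:5]2nccc(c2)CN2/C(NCC2)=C/[N+]([O-])=O)ccccc1.[Cl-:6]`. The change drawn is an attack of an anion at a halogen-bearing aromatic carbon. Read the drawing with me. The phenoxide carries its negative charge on O2, and C5 is a ring carbon that bears Cl6 and is bonded to the ring nitrogen. The side chain stands on the same ring through a methylene group. Across the step C5-O2 forms and C5-Cl6 breaks, and Cl6 leaves as chloride.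

What can one say from that alone? The forecaster reasoned that the ring nitrogen was the only real activator. It thought that this one nitrogen would stabilise the negative charge only moderately. The forecaster argued that the methylene linker would keep the side chain from giving direct help. The forecaster judged phenoxide to be a rather weak nucleophile in the gas phase. It expected the two partners to be strongly bound to each other, and it reasoned that part of this binding would have to be given up at the transition state. From these points the forecaster concluded on one figure for the barrier. The forecaster reasoned that a weak nucleophile would need substantial bond formation before chloride departs. It expected C5-O2 at the saddle point to be clearly longer than in the product, and it expected C5-Cl6 to be moderately stretched.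

Now for the calculation. A neural network potential named OrbMol v2 yielded the energies and coordinates. Barriers start from the partners' complex, in gas-phase electronic energy. How high is the step, then? The climb comes out as a barrier of 21.4 kcal/mol. The blind forecast of 24.0 kcal/mol for the barrier ended up 2.6 kcal/mol too high. Over the whole step the calculation shows a reaction energy that comes to -23.5 kcal/mol between the minima at either end, with the products together as one complex. One conformer and arrangement of the partners was followed, and a lower one is not ruled out.

Now the bonds themselves. The charges and the Wiberg bond orders are from GFN2-xTB. The substrate has taken up electron density at the saddle point, and the phenoxide has given up electron density at the saddle point. Within the phenoxide, the computation returns a C3-O2 bond order of 1.21 in the transition state.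

Take C5-O2. The saddle point has a C5-O2 bond order of 0.47. The optimised structures have a C5-O2 length of 1.37 Å at the path's product end and C5-O2 at 1.80 Å in the transition structure. The guess of 1.85 Å for C5-O2 proved 0.05 Å too long.

Turn to C5-Cl6. Here the saddle point has a C5-Cl6 bond order of 0.87. The geometries give C5-Cl6 of length 1.75 Å at the start of the path and C5-Cl6 at 1.81 Å in the transition structure. The forecast of 2.07 Å for C5-Cl6 turned out 0.26 Å too long. The potential approximates ωB97M-V with def2-TZVPD. To agree with DFT on similar steps, the energy of the saddle point was lowered by three tenths of a kcal/mol.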